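Here is the job in front of you: in `[H]/N=[C:1](\[O:4]N)[NH:8][C:5](N)=O>>N[O:4][C:5](N)=O.N=[C:1]=[NH:8]` C5-O4 has to form, N8-C5 and C1-O4 have to break, and N8-C1 rises to a double bond. By its class are meant the steps of two public data sets, computed anew, that share its pattern of bonds formed, broken and changed in order between the same elements.

What are you looking at on the left? One molecule, `[H]/N=[C:1](/[NH:8][C:5](N)=O)[O:4]N`, with C1 at its centre. C1 has three neighbours: an imine nitrogen that carries a hydrogen and is joined by a double bond, then O4, then N8. O4 is a single-bonded oxygen, and its other neighbour is the nitrogen of an amino group. N8 bears one hydrogen and links C1 to C5. C5 is a carbonyl carbon, with a double bond to its oxygen and an amino group as its third neighbour.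

What sits at the four reacting atoms, then? C1 and C5 are each bound to nitrogen and to oxygen, N8 has its hydrogen, and O4 has its amino group. As drawn, none of the four carries a formal charge, and the reactant contains no ring. At the saddle point C1, O4, C5 and N8 form a ring of four atoms.

And the hydrogens? The one on N8 and the one on the imine nitrogen stay where they are, and you will find no N-H bond among the changes.

Two molecules come out of this step. In `N[O:4][C:5](N)=O`, a carbamate, C5 now bears O4, with the amino group still on that oxygen. In `N=[C:1]=[NH:8]`, a carbodiimide, C1 has a double bond to each of its two nitrogens, and N8 is one of them.

Barriers from the minimum at the reactant end of the path, in electronic energy, in the gas phase, on geometries optimised at B3LYP-D3(BJ)/def2-SVP. 62.5 kcal/mol at B3LYP/def2-SVP, 62.2 kcal/mol at B3LYP-D3(BJ)/def2-SVP: this step's barrier moves by -0.3 kcal/mol between the two. Among the 143 steps of its class computed alike the median move is -0.3 kcal/mol; between -1.0 kcal/mol and +0.3 kcal/mol lie eight of ten: this step lies inside that span. A small median move, -0.3 kcal/mol: what counts on a next step of this class computed alike is the allowance, 0.7 kcal/mol around the barrier at B3LYP/def2-SVP with the median added: it held in eight of ten or more of these steps. For this step too the sum came within the allowance: 62.2 kcal/mol, 0.0 kcal/mol from its barrier at B3LYP-D3(BJ)/def2-SVP; with nothing added the two barriers lie 0.3 kcal/mol apart; this step is one of the 143 steps counted.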